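How do these two molecules come together, and which of them hands over electrons on the way?

Let us begin with the frontier orbitals of the two molecules in `CC[N+:8](=[CH2:4])[O-:2].c1ccc(N=[C:5]=[S:3])cc1>>CC[N:8]1[CH2:4]/[C:5](=N/c2ccccc2)[S:3][O:2]1`. Here partner A is `[CH2:4]=[N+:8]([O-:2])CC`, which bears O2, C4 and N8, and partner B is `[S:3]=[C:5]=Nc1ccccc1`, which bears S3 and C5. Partner A has the HOMO of partner A at -6.1 eV at B3LYP-D3(BJ)/def2-SVP and the LUMO of partner A at -0.7 eV at B3LYP-D3(BJ)/def2-SVP. Partner B has the HOMO of partner B at -6.4 eV at B3LYP-D3(BJ)/def2-SVP and the LUMO of partner B at -1.4 eV at B3LYP-D3(BJ)/def2-SVP. Which pairing of a filled orbital with an empty one lies closer in energy? The gap from the HOMO of partner A to the LUMO of partner B at B3LYP-D3(BJ)/def2-SVP, 4.7 eV, is smaller than the gap from the HOMO of partner B to the LUMO of partner A at B3LYP-D3(BJ)/def2-SVP, 5.7 eV.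

The step drawn here, read from left to right, is a 1,3-dipolar cycloaddition of a nitrone to an isothiocyanate. This way round at the carbon-sulfur double bond is one of several ways in which these two partners could add: at either double bond of the isothiocyanate group, and either way round at each; calculation alone does not settle which way such partners take in an experiment.

Now read the drawing. C4 is a methylene end bonded to N8, which also carries the ethyl group and O2. C5 is bonded to S3 and to a nitrogen that carries the phenyl group. Two bonds form, C4-C5 and O2-S3. C4-N8 drops to a single bond, and C5-S3 drops to a single bond. The product is a five-membered ring of one nitrogen, one oxygen, one sulfur and two carbons.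

Do the two new bonds grow in step, or does one run ahead? How far has each come at the transition state, and where does that point lie between the two ends?

Throughout, by bond order is meant the Wiberg bond order in the IAO basis, by charge the IAO charge, at B3LYP-D3(BJ)/def2-SVP. The saddle point has a single imaginary frequency of 412i cm-1 and 1.96 Å for C4-C5 and 2.69 Å for O2-S3 at the transition state. The finished ring has C4-C5 at 1.54 Å at the product end of the path and O2-S3 at 1.82 Å. Which new bond has come further? C4-C5 stands at 51% of its change in bond order at the transition state, and O2-S3 stands at 25% of its change in bond order. As for the sequence, along the path C4-C5 changes before O2-S3. What of the two drawn double bonds? The saddle point shows a bond order of 1.28 for C4-N8 at the transition state and a bond order of 1.57 for C5-S3. The path has a single stage, and this is an early transition state.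

Back to your question about the electrons: partner A has given up 0.27 e of charge at the transition state, and partner B has taken up 0.27 e of charge at the transition state.

How high is the climb, and where does the step end? The level is ωB97M-V/def2-TZVP//B3LYP-D3(BJ)/def2-SVP in the gas phase, the energies are given in free energy (low modes after Grimme, 1 M) and a barrier is counted from the separated molecules, unless something else is named. The calculation gives a barrier of 32.1 kcal/mol above the separated molecules, in free energy (low modes after Grimme, 1 M) at ωB97M-V/def2-TZVP//B3LYP-D3(BJ)/def2-SVP in the gas phase. The step closes with a reaction energy that comes to 8.3 kcal/mol between the separate, relaxed molecules of the two sides, in free energy (low modes after Grimme, 1 M) at ωB97M-V/def2-TZVP//B3LYP-D3(BJ)/def2-SVP in the gas phase.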